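The first thought of a forecaster would be of the five-membered ring in this drawing: `O=[c:1]1[o:2][c:5](-c2ccc(C3CC3)s2)[n:4][s:6]1>>O=[C:1]=[O:2].c1cc([C:5]#[N+:4][S-:6])sc1C1CC1`. The step drawn here, read from left to right, is a loss of carbon dioxide from a 1,3,4-oxathiazol-2-one to a nitrile sulfide.

The ring runs C1, O2, C5, N4, S6 and back to C1. C1 carries the carbonyl oxygen outside the ring, and C5 carries a thiophene that bears a cyclopropyl group. Two bonds break, C5-O2 and S6-C1. The right side of the arrow shows `O=[C:1]=[O:2]`, made up of C1, O2 and the carbonyl oxygen, and `[S-:6][N+:4]#[C:5]c1ccc(C2CC2)s1`, where C5, N4 and S6 form a chain on the thiophene. The thiophene and the cyclopropyl group are drawn alike on both sides of the arrow.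

The forecaster reasoned that both ring bonds should break in one motion. It pictured a transition state with the two bonds stretched by unequal amounts. The forecaster reasoned that C5-O2 should stretch the harder, since oxygen should be the better leaving partner. It expected C5 and N4 to contract toward a triple bond as that bond opened and C1-O2 to tighten toward a double bond. S6-C1 was expected to start as the longer bond and to stretch by a comparable fraction. The forecaster judged that the nitrile sulfide should be a fragment high in energy. It expected the loss of carbon dioxide from a ring like this to need strong heating. The forecaster concluded that the transition state should be central, with both bonds partly broken and the fragments still unfinished.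

Take the carbon-oxygen bond of the ring. The optimised structures give a C5-O2 distance of 1.37 Å at the reactant end of the path and a C5-O2 distance of 2.05 Å at the transition state. The forecast of 1.95 Å for C5-O2 came out 0.10 Å too short, which counts as a hit.

Then comes the sulfur side of the ring. Here the structures have an S6-C1 distance of 1.79 Å at the reactant end of the path and an S6-C1 distance of 2.17 Å at the transition state. The forecast of 2.30 Å for S6-C1 came out 0.13 Å too long, which counts as a hit. Even so, S6-C1 stretches by a smaller fraction than C5-O2 does, where the forecaster had expected a comparable one.

By bond order is meant the Wiberg bond order in the IAO basis, by charge the IAO charge, at B3LYP-D3(BJ)/def2-SVP. Lengths say where the atoms stand, and bond orders say how much of each bond remains at the top of the path. The saddle point carries a bond order of 0.27 for C5-O2 at the transition state and a bond order of 0.54 for S6-C1. Two further ring bonds come in at this point, with a bond order of 2.18 for C5-N4 and a bond order of 1.54 for C1-O2.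

Charges give one more view of the same motion. Charge at the sulfur end runs from 0.35 e on S6 at the reactant end of the path to 0.11 e on S6 at the transition state. At the carbonyl end of the same bond the run is from 0.37 e on C1 at the reactant end of the path to 0.51 e on C1 at the transition state.

Now the progress of each breaking bond. C5-O2 stands at 74% of its change in bond order, and S6-C1 stands at 48% of its change in bond order. On average the two breaking bonds stand at 61% of their change in bond order. The blind forecast that the transition state would be central does not hold: the saddle point is late.

Back to the whole step for the energy. Energies are given in free energy (low modes after Grimme, 1 atm) at ωB97M-V/def2-TZVP//B3LYP-D3(BJ)/def2-SVP in the gas phase, unless something else is named, and a barrier is counted from the minimum at the reactant end of the path. Between the starting ring and the two products the calculation puts a 13.2 kcal/mol reaction energy in free energy (low modes after Grimme, 1 atm) between the minima at the two ends of the path at ωB97M-V/def2-TZVP//B3LYP-D3(BJ)/def2-SVP in the gas phase. The way up to the saddle point carries a barrier in free energy (low modes after Grimme, 1 atm) above the minimum at the reactant end of the path at ωB97M-V/def2-TZVP//B3LYP-D3(BJ)/def2-SVP in the gas phase that comes to 38.3 kcal/mol. The blind forecast of 31.0 kcal/mol for the barrier in free energy (low modes after Grimme, 1 atm) above the minimum at the reactant end of the path at ωB97M-V/def2-TZVP//B3LYP-D3(BJ)/def2-SVP in the gas phase came out 7.3 kcal/mol too low.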